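I start with the drawing: `CC[N+:6](=[CH2:2])[O-:4].CO[C:3](C)=[CH2:7]>>CC[N:6]1[CH2:2][CH2:7][C@@:3](C)(OC)[O:4]1`.

The forecaster thought of a three-atom dipole meeting a two-atom partner. I fix the name of the step now. The step drawn here, read from left to right, is a 1,3-dipolar cycloaddition of a nitrone to an alkene. Partner A is `[CH2:2]=[N+:6]([O-:4])CC`, which bears C2, O4 and N6, and partner B is `[CH2:7]=[C:3](C)OC`, which bears C3 and C7.

I read the atoms one at a time. C2 carries two hydrogens and is double-bonded to N6. N6 carries the ethyl group and a formal positive charge. O4 sits on N6 and carries a formal negative charge. On the other side, C3 carries a methyl group and a methoxy group, and C7 is a methylene end. Two bonds must form: C2-C7 and O4-C3. C2-N6 drops to a single bond. C7-C3 drops to a single bond as well. The new ring holds five atoms: N6, C2, C7, C3 and O4. I commit to that reading of the drawing.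

Now the reasoning from the structures alone. The forecaster reasoned that C2 would be quite electrophilic with no substituent on it. It reasoned that the methoxy group on C3 would push electron density onto C7. The forecaster assumed that the alkene would be strongly electron rich. Both features should lower the barrier. The forecaster expected a strongly exothermic step because two pi bonds should become two sigma bonds. The forecaster concluded that such a step should have an early transition state. It expected both forming bonds to be still long at that point. It guessed one figure for the barrier above the complex and one figure for each forming bond.

I turn to the calculation and take the geometry of the saddle point. The carbon end of the ring comes with C2-C7 measuring 2.13 Å at the transition state. The forecast of 2.18 Å for C2-C7 is 0.05 Å longer than the calculated value and counts as a hit.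

Next the oxygen end. The optimised structure has O4-C3 measuring 2.27 Å. The forecast of 2.40 Å for O4-C3 is 0.13 Å longer than the calculated value and counts as a hit.

I also want the closed ring as a reference. There I note C2-C7 measuring 1.54 Å at the product end of the path and O4-C3 measuring 1.44 Å.

Lengths are one measure, and bond orders are another. By bond order is meant the Wiberg bond order in the IAO basis, by charge the IAO charge, at B3LYP-D3(BJ)/def2-SVP. I look at the new bonds. The bond order of O4-C3 at the transition state, 0.26, is smaller than that of C2-C7, 0.43. For the bonds already drawn in the partners, the computed structure has a C2-N6 bond order of 1.37 at the transition state, a C7-C3 bond order of 1.45 and an N6-O4 bond order of 1.18.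

The shape of the path comes next. Along the path the bonds change in one stage. How far have the new bonds come at the saddle point? C2-C7 has covered 43% of the way to its product bond order at the transition state, and O4-C3 has covered 28% of the way to its product bond order. Beside these I set a synchronicity of 0.79 at the transition state. The two forming bonds have made 35% of their change in bond order on average at the transition state. The blind forecast that the transition state would be early holds: the saddle point is early.

Now the energies, and I settle the convention before any of them. What follows is enthalpy at ωB97M-V/def2-TZVP on geometries from B3LYP-D3(BJ)/def2-SVP in the gas phase, with each barrier counted from the complex of the two partners, wherever nothing else is named.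

I begin with the orbitals of the two partners. The gap from the HOMO of partner A to the LUMO of partner B at B3LYP-D3(BJ)/def2-SVP, 6.9 eV, is larger than the gap from the HOMO of partner B to the LUMO of partner A at B3LYP-D3(BJ)/def2-SVP, 5.3 eV. I go on to the charge. In the computed saddle point, partner A has taken up 0.09 e of charge at the transition state, and partner B has given up 0.09 e of charge at the transition state.

What does the climb cost? I take the two partners in turn. The electronic distortion energy of partner A at B3LYP-D3(BJ)/def2-SVP in the gas phase, 15.3 kcal/mol, is larger than that of partner B, 13.2 kcal/mol. I then bring in the interaction between them. The 15.3 kcal/mol of electronic energy to distort partner A, the 13.2 kcal/mol of electronic energy to distort partner B and the electronic interaction energy of -20.2 kcal/mol between them add up to the barrier of 8.3 kcal/mol in electronic energy above the separated molecules at B3LYP-D3(BJ)/def2-SVP in the gas phase.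

I look at the whole path once. Between its two ends the calculation has a -30.1 kcal/mol reaction energy at ωB97M-V/def2-TZVP//B3LYP-D3(BJ)/def2-SVP in the gas phase, in enthalpy, between the minima at the two ends of the path.

One number remains, the one the forecast was aimed at. The climb from the complex comes out as a barrier of 17.1 kcal/mol at ωB97M-V/def2-TZVP//B3LYP-D3(BJ)/def2-SVP in the gas phase, in enthalpy, above the complex of the two partners. The blind forecast of 12.0 kcal/mol for the barrier in enthalpy above the complex of the two partners at ωB97M-V/def2-TZVP//B3LYP-D3(BJ)/def2-SVP in the gas phase lies 5.1 kcal/mol under the calculated value.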